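`N/[CH:3]=[C:2](\N)O[C:5](O)=[O:4]`

A: Four atoms carry the whole change: C2, C3, O4 and C5 form a ring of four atoms at the saddle point. The reaction is `N/[CH:3]=[C:2](\N)O[C:5](O)=[O:4]>>N[C@@H:3]1[O:4][C@@:5]2(O)O[C@:2]21N`.

B: Read it to me from the reactant.

A: In `N/[CH:3]=[C:2](\N)O[C:5](O)=[O:4]` C2 and C3 are joined by a double bond, and each carries an amino group. C2 is linked through an oxygen atom to C5. C5 bears a hydroxyl group and the double bond to O4.

B: And which bonds are made?

A: C5-C2 forms. C3-O4 forms. C2-C3 drops to a single bond, and C5-O4 drops to a single bond as well. Nothing is cleaved.

B: Then the product has two rings?

A: Yes. In `N[C@@H:3]1[O:4][C@@:5]2(O)O[C@:2]21N` the four labelled atoms make one ring. The bridging oxygen, already bonded to C2 and C5, makes a three-membered ring with them, and C5-C2 is the bond that the rings share.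

B: Where were the geometries found?

A: The saddle point and the minima on both sides were optimised at B3LYP-D3(BJ)/def2-SVP. The other levels are single points on those geometries.

B: Before any energy, the convention?

A: For the energies, what follows is electronic energy at B3LYP-D3(BJ)/def2-SVP in the gas phase wherever nothing else is named, with each barrier counted from the minimum at the reactant end of the path.

B: How high is the barrier, and how much does the number move when the level changes?

A: The calculation gives a 59.7 kcal/mol barrier in electronic energy above the minimum at the reactant end of the path at B3LYP-D3(BJ)/def2-SVP in the gas phase.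

B: Same functional, dispersion term left out?

A: There the calculation gives a 60.2 kcal/mol barrier in electronic energy above the minimum at the reactant end of the path at B3LYP/def2-SVP//B3LYP-D3(BJ)/def2-SVP in the gas phase.

B: And the other functional, with its own basis set?

A: It yields a 56.6 kcal/mol barrier in electronic energy above the minimum at the reactant end of the path at ωB97M-V/def2-TZVP//B3LYP-D3(BJ)/def2-SVP in the gas phase.

B: What about the energy between the two ends of the path?

A: At the geometry's own level the calculation gives a reaction energy of 50.4 kcal/mol in electronic energy between the minima at the two ends of the path at B3LYP-D3(BJ)/def2-SVP in the gas phase. The next result is a reaction energy of 50.4 kcal/mol in electronic energy between the minima at the two ends of the path at B3LYP/def2-SVP//B3LYP-D3(BJ)/def2-SVP in the gas phase. The third is a reaction energy of 44.2 kcal/mol in electronic energy between the minima at the two ends of the path at ωB97M-V/def2-TZVP//B3LYP-D3(BJ)/def2-SVP in the gas phase.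

B: Now the shifts in the barrier, in the same order of levels.

A: According to the calculation, going from B3LYP-D3(BJ)/def2-SVP to B3LYP/def2-SVP//B3LYP-D3(BJ)/def2-SVP, in electronic energy in the gas phase, moves the barrier, counted from the minimum at the reactant end of the path, by 0.5 kcal/mol, which counts as about the same.

B: And the second one?

A: According to the calculation, going from B3LYP-D3(BJ)/def2-SVP to ωB97M-V/def2-TZVP//B3LYP-D3(BJ)/def2-SVP, in electronic energy in the gas phase, lowers the barrier, counted from the minimum at the reactant end of the path, by 3.1 kcal/mol.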